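`COC(OC)[C:5]([O:6][CH2:1][C:2]#[CH:9])=[CH2:7]`

C5 carries a dimethoxymethyl group, an acetal carbon with two methoxy groups, and it is double-bonded to the methylene end C7. The oxygen O6 links C5 to the propargylic methylene C1. C1 is joined to C2, the inner carbon of a triple bond that ends in the terminal carbon C9.

The step as drawn is `COC(OC)[C:5]([O:6][CH2:1][C:2]#[CH:9])=[CH2:7]>>COC(OC)[C:5](=[O:6])[CH2:7][CH:9]=[C:2]=[CH2:1]`. The step drawn here, read from left to right, is a propargyl Claisen-type [3,3]-sigmatropic rearrangement to an allene.

What must change? C7-C9 forms and O6-C1 breaks. In the drawing, C5-O6 rises to a double bond, C1-C2 rises to a double bond, C2-C9 drops from a triple to a double bond and C7-C5 drops to a single bond. The atoms C7, C5, O6, C1, C2 and C9 make a chain of six, and the new bond closes that chain into a ring. On the right-hand side, C5 bears O6 as a ketone oxygen, and C7 is tied to the allene C9, C2, C1.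

What would one forecast from these structures? The forecaster reasoned that a single cyclic transition state with no intermediate would carry the shift, so the path should run in one stage. The forecaster reasoned that the acetal on C5 should lower the barrier a little by withdrawing electrons. It reasoned that the linear carbon C9 would have to bend toward the allene geometry, which should raise the barrier somewhat. The forecaster judged that the two effects would balance. The forecaster argued that O6-C1 should run ahead of C7-C9, because partial heterolysis of that polar bond should be cheap. The forecaster expected a central transition state, neither early nor late.

Energies are given in electronic energy at B3LYP-D3(BJ)/def2-SVP in the gas phase, unless something else is named, and a barrier is counted from the minimum at the reactant end of the path. By bond order is meant the Wiberg bond order in the IAO basis.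

How long are C7-C9 and O6-C1 on the way up? 27% into the stretch of the path in which the bonds change, the electronic energy at B3LYP-D3(BJ)/def2-SVP in the gas phase stands at 22.2 kcal/mol above the minimum at the reactant end of the path; C7-C9 is 2.29 Å long (bond order 0.19), O6-C1 is 1.58 Å long (0.77).

Where does the transition state lie? The transition state lies at 41% of the stretch of the path in which the bonds change. The blind forecast that the transition state would be central does not hold: the two forming and breaking bonds have made 38% of their change in bond order at the transition state, on average: by that measure (under 40% early, over 60% late) it is early; where it lies on the way, in per cent of the stretch, is another measure.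

How high is the barrier? The calculation gives a 28.8 kcal/mol barrier in electronic energy above the minimum at the reactant end of the path at ωB97M-V/def2-TZVP//B3LYP-D3(BJ)/def2-SVP in the gas phase. The path itself has a 25.1 kcal/mol barrier in electronic energy above the minimum at the reactant end of the path at B3LYP-D3(BJ)/def2-SVP in the gas phase. The blind forecast of 30.0 kcal/mol for the barrier in electronic energy above the minimum at the reactant end of the path at B3LYP-D3(BJ)/def2-SVP in the gas phase lies 4.9 kcal/mol over the calculated value.

How many stages does the path run in? The blind forecast that the path would run in one stage holds: the path runs in one stage.

How do O6-C1 and C7-C9 compare at the transition state? O6-C1 and C7-C9 are about equally far along at the transition state. O6-C1 reaches half of its change at 48% of the stretch of the path in which the bonds change, and C7-C9 reaches half of its change at 49% of that stretch. The blind forecast that O6-C1 would change before C7-C9 along the path stays open: the calculation does not settle it.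

What remains is the stretch beyond the barrier. For C7-C9 and O6-C1 once more: 99% into the stretch of the path in which the bonds change, the electronic energy at B3LYP-D3(BJ)/def2-SVP in the gas phase stands at 8.6 kcal/mol below the minimum at the reactant end of the path; C7-C9 is 1.56 Å long (bond order 0.93), O6-C1 is 2.37 Å long (0.04).

At 99% of that stretch the path is not yet at its end: the energy there lies 17.4 kcal/mol above the minimum at the product end of the path. The whole step has a reaction energy of -26.0 kcal/mol in electronic energy between the minima at the two ends of the path at B3LYP-D3(BJ)/def2-SVP in the gas phase.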